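Look at the left side of `C[CH:4]=[N+:8]=[N-:7].C/[CH:6]=[CH:5]/C>>C[C@@H:4]1[N:8]=[N:7][C@@H:5](C)[CH:6]1C`: a methyl group sits on C4, the carbon end of the diazo unit, and a methyl group sits on each alkene carbon, C5 and C6. N8 stands in the middle of the diazo unit, and N7, its other end, carries no group.

The step drawn here, read from left to right, is a 1,3-dipolar cycloaddition of a diazo compound to an alkene.

Two bonds form, C4-C6 and N7-C5. C6-C5 drops to a single bond, and C4-N8 drops to a single bond too. In the product the ring has five atoms, with a nitrogen-nitrogen double bond and a methyl group on each of its three carbons.

From these structures one would expect a sluggish step, since the alkene bears no electron-withdrawing group. The forecaster reasoned that the methyl group on C4 would help a little. It reasoned that the two alkene methyl groups would hinder both new bonds and outweigh that help. The forecaster concluded that the climb should be somewhat harder than for the unsubstituted pair. The forecaster argued that swapping two pi bonds for two sigma bonds should release a lot of energy. It expected the new ring and its methyl groups to give some of that back. It also expected the alkene to give up the stabilising effect of its two alkyl groups.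

The setting, unless another is named: electronic energy, ωB97M-V/def2-TZVP//B3LYP-D3(BJ)/def2-SVP, the gas phase, with a barrier measured from the separated molecules. For this pair the calculation arrives at a 17.3 kcal/mol barrier above the separated molecules, in electronic energy at ωB97M-V/def2-TZVP//B3LYP-D3(BJ)/def2-SVP in the gas phase. The blind forecast of 23.0 kcal/mol for the barrier in electronic energy above the separated molecules at ωB97M-V/def2-TZVP//B3LYP-D3(BJ)/def2-SVP in the gas phase turned out 5.7 kcal/mol too high.

That is one way of quoting the climb, and the other kinds of energy can be taken in turn. Zero-point energy comes first, with a 19.0 kcal/mol barrier above the separated molecules, in electronic energy with zero-point energy at ωB97M-V/def2-TZVP//B3LYP-D3(BJ)/def2-SVP in the gas phase. Enthalpy is next, with an 18.1 kcal/mol barrier above the separated molecules, in enthalpy at ωB97M-V/def2-TZVP//B3LYP-D3(BJ)/def2-SVP in the gas phase. Free energy comes in as a 31.3 kcal/mol barrier above the separated molecules, in free energy (harmonic, 1 atm) at ωB97M-V/def2-TZVP//B3LYP-D3(BJ)/def2-SVP in the gas phase. Low modes after Grimme give a 31.5 kcal/mol barrier above the separated molecules, in free energy (low modes after Grimme, 1 atm) at ωB97M-V/def2-TZVP//B3LYP-D3(BJ)/def2-SVP in the gas phase.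

The standard state is the fixed concentration of dissolved species to which a free energy refers. With that reference changed, the harmonic treatment comes to a 29.5 kcal/mol barrier above the separated molecules, in free energy (harmonic, 1 M) at ωB97M-V/def2-TZVP//B3LYP-D3(BJ)/def2-SVP in the gas phase. The low-mode treatment comes to a 29.6 kcal/mol barrier above the separated molecules, in free energy (low modes after Grimme, 1 M) at ωB97M-V/def2-TZVP//B3LYP-D3(BJ)/def2-SVP in the gas phase.

All of these barriers start from the separated molecules, and a chemist may ask what happens when the count starts elsewhere. The two partners also form a complex. Counted from that complex, the calculation has a 20.4 kcal/mol barrier above the complex of the two partners, in electronic energy at ωB97M-V/def2-TZVP//B3LYP-D3(BJ)/def2-SVP in the gas phase. The same start in free energy yields a 24.1 kcal/mol barrier above the complex of the two partners, in free energy (low modes after Grimme, 1 M) at ωB97M-V/def2-TZVP//B3LYP-D3(BJ)/def2-SVP in the gas phase. Counted from the complex of the two partners the barrier in electronic energy at B3LYP-D3(BJ)/def2-SVP in the gas phase is 4.1 kcal/mol higher than counted from the separated molecules. One caution: in a basis of this size each partner borrows the other's basis functions once the two are close, which lowers the complex and the transition state by a few kcal/mol against the separated molecules (basis-set superposition).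

Now to where the step leads. The step shows a reaction energy that comes to -40.5 kcal/mol between the separate, relaxed molecules of the two sides, in electronic energy at ωB97M-V/def2-TZVP//B3LYP-D3(BJ)/def2-SVP in the gas phase. The blind forecast of -38.0 kcal/mol for the reaction energy in electronic energy between the separate, relaxed molecules of the two sides at ωB97M-V/def2-TZVP//B3LYP-D3(BJ)/def2-SVP in the gas phase turned out 2.5 kcal/mol too high. The path has a reaction energy that comes to -37.3 kcal/mol between the minima at the two ends of the path, in electronic energy at ωB97M-V/def2-TZVP//B3LYP-D3(BJ)/def2-SVP in the gas phase. The same path also has a reaction energy that comes to -29.8 kcal/mol between the minima at the two ends of the path, in electronic energy at B3LYP-D3(BJ)/def2-SVP in the gas phase.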